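`F[C:8][F:5].COC(=O)OC(C)(C)[C:7]#[CH:6]>>COC(=O)OC(C)(C)[C:7]1=[CH:6][C@@:8]1(F)[F:5]`

`[F:5][C:8][F:2].CC(C)(c1cccc(F)c1)[C:7]#[CH:6]>>CC(C)(c1cccc(F)c1)[C:7]1=[CH:6][C@@:8]1([F:5])[F:2]`

As drawn, from left to right, either reaction is an addition of a singlet carbene to an alkyne (a cyclopropene forms).

The single change between the two structures is one group on the alkyne: a methoxycarbonyloxy group in the methoxycarbonyloxy member, a 3-fluorophenyl group in the 3-fluorophenyl member. The carbene is difluorocarbene in both reactions, with C8 as its divalent carbon, carrying two fluorine atoms. Each alkyne is terminal: C6 is the end carbon and carries a hydrogen, and C7 is the internal carbon of the triple bond. C7 is bonded to a quaternary carbon that also carries two methyl groups, and this quaternary carbon holds the changed group. The group therefore stands one atom away from C7, on a carbon that neither gains nor loses a bond, and none of its own atoms is a reacting atom. In the methoxycarbonyloxy member, an oxygen links the quaternary carbon to a carbonyl carbon that carries a methoxy group. In the 3-fluorophenyl member, a carbon of a benzene ring is bonded to the quaternary carbon, and the ring fluorine stands meta to that bond. In both reactions the new bonds C8-C6 and C8-C7 form, and no bond breaks as drawn. C6-C7 is drawn triple in the alkyne and double in the product. Each product has a ring of C6, C7 and C8: C8 carries both fluorine atoms, C6 keeps its hydrogen, and C7 keeps the quaternary carbon with the changed group.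

The two barriers have the same kind of zero: the separated molecules; each structure is the one optimised at B3LYP-D3(BJ)/def2-SVP, whatever the level of its energy; two barriers that lie 1.0 kcal/mol or less apart count as too close to call; the barriers are given in electronic energy, in the gas phase. The methoxycarbonyloxy member comes to a barrier of 8.3 kcal/mol at B3LYP/def2-SVP, the 3-fluorophenyl member to one of 10.1 kcal/mol, a gap of 1.8 kcal/mol with the methoxycarbonyloxy member as the lower. For the methoxycarbonyloxy member the barrier at B3LYP-D3(BJ)/def2-SVP is 3.6 kcal/mol, for the 3-fluorophenyl member it is 5.7 kcal/mol: the methoxycarbonyloxy member has the lower barrier, by 2.1 kcal/mol. With the change of level the methoxycarbonyloxy member's barrier moves by -4.7 kcal/mol and the 3-fluorophenyl member's by -4.4 kcal/mol; the gap, the 3-fluorophenyl member's barrier less the methoxycarbonyloxy member's, goes from +1.8 kcal/mol to +2.1 kcal/mol: a move of 0.3 kcal/mol. Across 44 counted pairs of 32 reactions in this class, the same change of level moves a barrier by 4.4 kcal/mol in the median and a pair's gap by 0.5 kcal/mol, sizes without sign; eight of ten gaps move by 0.8 kcal/mol or less; 12 of the pairs have a gap that is called at B3LYP/def2-SVP: at B3LYP-D3(BJ)/def2-SVP the order is kept in 10 of these, turned round in none and too close to call in 2; this pair is among those counted. Turning to a further pair of the class, the gap at B3LYP-D3(BJ)/def2-SVP is estimated as the gap at B3LYP/def2-SVP, plus or minus 0.8 kcal/mol in eight cases of ten; against a gap's 0.5 kcal/mol, a barrier's own median move is 4.4 kcal/mol: twice as much or more; these numbers are on the change of level alone, not on how true either level is. Here the gap moves by 0.3 kcal/mol, which is within the allowance of 0.8 kcal/mol; the methoxycarbonyloxy member has the lower barrier at B3LYP/def2-SVP and at B3LYP-D3(BJ)/def2-SVP alike: the order holds.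

How often such an estimate holds was counted on some computed cases of the class; for further cases it may hold less often.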